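A: Take `C[C@@:4](C(=O)C(F)(F)F)([CH2:2][CH:7]=[CH2:9])[CH:3]=[CH2:6]>>C/[C:4](C(=O)C(F)(F)F)=[CH:3]\[CH2:6][CH2:9][CH:7]=[CH2:2]`: the bond to make is C9-C6 and the bond to break is C2-C4.

B: What does C4 carry in the reactant?

A: Four different groups: a methyl group, a carbonyl carbon bearing a trifluoromethyl group, the vinyl group made of C3 and C6, and the allyl group that runs from C2 through C7 to C9.

B: Where are the two carbons that meet?

A: C6 is the terminal methylene of the vinyl group and C9 is the terminal methylene of the allyl group. Read along the chain C6, C3, C4, C2, C7, C9: it has a double bond at each end and C2-C4 in the middle.

B: Which reaction is that?

A: A Cope rearrangement.

B: And the other bonds of the chain?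

A: C3-C6 drops to a single bond and C9-C7 drops to a single bond. C4-C3 rises to a double bond and C7-C2 rises to a double bond.

B: So how many bonds form or break outright?

A: One forms and one breaks; the other four change their order in the same step.

B: What does the product look like?

A: It is an open chain, as the reactant is. C2 is now a terminal methylene, doubly bonded to C7. C9 and C6 are neighbouring methylene groups. C4 carries the methyl group and the carbonyl carbon and is doubly bonded to C3, so the carbonyl group is conjugated with the new double bond, and C4 is no longer a stereocentre.

B: And the saddle point between them?

A: In the calculation the transition state is a chair, with the carbonyl group s-cis to the forming C4-C3 double bond, and its reacting atoms C2, C4, C3, C6, C9 and C7 form a ring of six atoms.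

B: How high does that saddle point stand?

A: No structure was relaxed in a solvent: each number there rests on single points at the gas-phase geometries and is set against the gas phase; energies are electronic, at B3LYP-D3(BJ)/def2-SVP, the barrier counted from the minimum at the reactant end of the path; 0.5 kcal/mol or less counts as about the same. The calculation gives the chair transition state a barrier of 23.4 kcal/mol in the gas phase.

B: In acetonitrile the conductor-like model lowers the barrier by 0.6 kcal/mol and SMD lowers it by 0.4 kcal/mol: the second counts as about the same as in the gas phase.

A: In toluene the conductor-like model lowers the barrier by 0.3 kcal/mol and SMD lowers it by 0.4 kcal/mol: both count as about the same as in the gas phase.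

B: In the conductor-like model the barrier comes out about the same in acetonitrile and in toluene: 0.3 kcal/mol apart.

A: The charges are IAO charges. The labelled atoms as drawn are the six chain carbons C2, C3, C4, C6, C7 and C9: C9-C6 forms, C2-C4 breaks, C7-C2 rises to a double bond, C4-C3 rises to a double bond, C9-C7 drops to a single bond and C3-C6 drops to a single bond. The labelled atoms bear about as much charge, whatever its sign, at the transition state as at the reactant end of the path. In every 100 steps computed alike whose labelled atoms bear about as much charge, signs aside, at the transition state, acetonitrile in the conductor-like model lowers the barrier in 51, raises it in 16 and leaves it about the same in 33: this step belongs to the 51 with the lower barrier; in SMD acetonitrile leaves this step's barrier about the same. On the same geometries the more reliable ωB97M-V/def2-TZVP gives this step a gas-phase barrier of 32.0 kcal/mol.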